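`CC[c:1]1o[cH:2][cH:4][cH:6]1.O=[N+]([O-])[CH:3]=[CH2:5]`

Let us start with the bonds. C1-C3 forms and C2-C5 forms; these are the two new bonds, and each joins a ring carbon next to the oxygen of `CCc1ccco1` to one alkene carbon of `C=C[N+](=O)[O-]`. With labels the whole step is `CC[c:1]1o[cH:2][cH:4][cH:6]1.O=[N+]([O-])[CH:3]=[CH2:5]>>CC[C@@:1]12O[C@@H:2]([CH:4]=[CH:6]1)[CH2:5][C@@H:3]2[N+](=O)[O-]`.

Now we read the rest off the drawing. C1 carries the ethyl group, C3 carries the nitro group, and C5 is the methylene end. C1-C6 drops to a single bond. C4-C2 drops to a single bond. C3-C5 drops to a single bond. C6-C4 rises to a double bond. In the product `CC[C@@:1]12[CH:6]=[CH:4][C@@H:2]([CH2:5][C@@H:3]1[N+](=O)[O-])O2` the oxygen bridges C1 and C2, and the ethyl-bearing carbon stands next to the nitro-bearing one.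

At the saddle point the reacting atoms form a ring of six atoms, and the approach is exo. The geometries we work with, the saddle point and the minima on both sides, were optimised at B3LYP-D3(BJ)/def2-SVP in the gas phase. Every other level we bring in is a single point on those structures.

What do we want to know? How high is the barrier at the level that gave the geometry? What do the other three levels say about the same saddle point? How far does each of them stand from the first number?

Before any energy goes on the board, we fix our convention: unless something else is named, an energy here is an electronic energy at B3LYP-D3(BJ)/def2-SVP in the gas phase, and a barrier is counted from the separated molecules. For the geometry's own level, the calculation gives an 8.1 kcal/mol barrier in electronic energy above the separated molecules at B3LYP-D3(BJ)/def2-SVP in the gas phase.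

We take the others by name, keeping the basis set to begin with. There we find a 17.4 kcal/mol barrier in electronic energy above the separated molecules at B3LYP/def2-SVP//B3LYP-D3(BJ)/def2-SVP in the gas phase. Next we change the basis set alone and obtain a 7.2 kcal/mol barrier in electronic energy above the separated molecules at B3LYP-D3(BJ)/6-31G(d)//B3LYP-D3(BJ)/def2-SVP in the gas phase. The remaining level yields an 8.7 kcal/mol barrier in electronic energy above the separated molecules at PBE0-D3(BJ)/def2-TZVP//B3LYP-D3(BJ)/def2-SVP in the gas phase.

The reaction energies get their own corner of the board. The starting level has a reaction energy of -13.6 kcal/mol in electronic energy between the separate, relaxed molecules of the two sides at B3LYP-D3(BJ)/def2-SVP in the gas phase. Then comes a reaction energy of -4.6 kcal/mol in electronic energy between the separate, relaxed molecules of the two sides at B3LYP/def2-SVP//B3LYP-D3(BJ)/def2-SVP in the gas phase. After that we write down a reaction energy of -15.0 kcal/mol in electronic energy between the separate, relaxed molecules of the two sides at B3LYP-D3(BJ)/6-31G(d)//B3LYP-D3(BJ)/def2-SVP in the gas phase. The computed value in the remaining case is a reaction energy of -18.1 kcal/mol in electronic energy between the separate, relaxed molecules of the two sides at PBE0-D3(BJ)/def2-TZVP//B3LYP-D3(BJ)/def2-SVP in the gas phase.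

Now the shifts in the barrier, in the same order. Going from B3LYP-D3(BJ)/def2-SVP to B3LYP/def2-SVP//B3LYP-D3(BJ)/def2-SVP, in electronic energy in the gas phase, raises the barrier, counted from the separated molecules, by 9.3 kcal/mol. Going from B3LYP-D3(BJ)/def2-SVP to B3LYP-D3(BJ)/6-31G(d)//B3LYP-D3(BJ)/def2-SVP, in electronic energy in the gas phase, moves the barrier, counted from the separated molecules, by 0.9 kcal/mol, which counts as about the same. Going from B3LYP-D3(BJ)/def2-SVP to PBE0-D3(BJ)/def2-TZVP//B3LYP-D3(BJ)/def2-SVP, in electronic energy in the gas phase, moves the barrier, counted from the separated molecules, by 0.6 kcal/mol, which counts as about the same.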